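`COc1ccc(-c2cc[c:6](-[c:2]3[n:7][o:5][c:3](=O)[o:8]3)cn2)cc1`

Start with what hangs on the reacting carbon. C6 is a carbon of a six-membered ring with one ring nitrogen, and both its neighbours in that ring carry hydrogen; one of those neighbours is joined to the ring nitrogen. Three bonds round the six-membered ring from C6 stands the carbon that holds the para-methoxyphenyl group, and that group has no part in the bond changes. On C6 itself sits a five-membered ring of C2, N7, O5, C3 and O8, joined to the six-membered ring through C2. In that five-membered ring, C2 has a double bond to N7 and a single bond to O8. N7 is bonded to O5, so nitrogen and oxygen sit side by side. C3 lies between O5 and O8 and carries a carbonyl oxygen outside the ring.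

The reaction as drawn is `COc1ccc(-c2cc[c:6](-[c:2]3[n:7][o:5][c:3](=O)[o:8]3)cn2)cc1>>COc1ccc(-c2cc[c:6]([N:7]=[C:2]=[O:8])cn2)cc1.O=[C:3]=[O:5]`.

One molecule stands on the left and two on the right. On the right, N7 sits directly on C6, and C2 stands in the middle of a nitrogen-carbon-oxygen chain, the isocyanate group. The carbon that held the six-membered ring on the left is now the isocyanate carbon. C3 leaves with O5 and its carbonyl oxygen as carbon dioxide, so the two ring oxygens part ways: O8 stays with C2, and O5 goes off with C3.

Now count the changes. C6-N7 forms and C6-C2 breaks, so C6 trades its carbon partner for the nitrogen next to it. N7-O5 breaks and C3-O8 breaks, which opens the five-membered ring in two places. C2-O8 rises to a double bond, and O5-C3 rises to a double bond. Three bonds break, one forms and two rise to double bonds, while the six-membered ring and the para-methoxyphenyl group come through as drawn.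

How high is the barrier for all this?

Each number in a solvent rests on single points at the gas-phase geometries, in electronic energy at B3LYP-D3(BJ)/def2-SVP, and is set against the gas phase; the barrier is counted from the minimum at the reactant end of the path; up to 0.5 kcal/mol counts as about the same.

The calculation gives a barrier of 41.2 kcal/mol in the gas phase.

For acetonitrile, the conductor-like model lowers the barrier by 0.6 kcal/mol; SMD lowers it by 0.9 kcal/mol.

For toluene, the conductor-like model lowers the barrier by 0.3 kcal/mol; SMD lowers it by 0.4 kcal/mol: both count as about the same as in the gas phase.

In the conductor-like model the barrier comes out about the same in acetonitrile and in toluene: 0.3 kcal/mol apart.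

Charges are IAO charges.

The labelled atoms are C6 of the six-membered ring and C2, N7, O5, C3 and O8 of the attached ring, where C6-N7 forms, C6-C2, N7-O5 and C3-O8 break, and C2-O8 and O5-C3 rise to double bonds.

At the transition state the labelled atoms bear 0.34 e more charge, signs aside, than at the reactant end of the path.

Of every 100 steps computed alike whose labelled atoms bear over 0.10 e more charge, signs aside, at the transition state, acetonitrile in the conductor-like model lowers the barrier in 62, leaves it about the same in 21 and raises it in 17: this step is one of the 62 with the lower barrier; in SMD acetonitrile lowers this step's barrier.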